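One bond has to be made and none has to be broken outright in `Fc1cc(F)cc([C:7]#[N+:4][N-:8][C:3](C2CC2)=[O:5])c1>>Fc1cc(F)cc(-[c:7]2[o:5][c:3](C3CC3)[n:8][n:4]2)c1`: C7-O5 closes the ring. As drawn, from left to right, this step is a ring closure of an N-acyl nitrile imine to a 1,3,4-oxadiazole.

Read from the left, the reactant has a difluorophenyl ring on C7, and C7 is triply bonded to N4, which bears a formal positive charge. N4 is bonded to N8, which bears a formal negative charge, and N8 is bonded to the carbonyl carbon C3, which carries O5 and a cyclopropyl ring. The chain C7, N4, N8, C3, O5 has five atoms, so joining its two ends gives a five-membered ring, and the product is drawn with no formal charges. Written with alternating bonds, the product shows three further changes: C3-O5 drops to a single bond, N8-C3 rises to a double bond, and C7-N4 drops from a triple to a double bond. The difluorophenyl ring stays on C7 and the cyclopropyl ring stays on C3.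

What does it cost to bring O5 onto C7, and how much energy separates the two ends of the step? And how far do those two numbers differ from one level of theory to another?

The saddle point and the minima on both sides were optimised at B3LYP-D3(BJ)/def2-SVP. Each further level named below is a single point on those structures. Here the level is B3LYP-D3(BJ)/def2-SVP in the gas phase, energies are told in electronic energy and a barrier is measured from the reactant at its lowest located minimum, save where something else is named. For the closure of C7-O5 the calculation finds a 7.0 kcal/mol barrier above the reactant at its lowest located minimum, in electronic energy at B3LYP-D3(BJ)/def2-SVP in the gas phase. The whole step comes with a reaction energy that comes to -31.6 kcal/mol between the reactant and the product, each at its lowest located minimum, in electronic energy at B3LYP-D3(BJ)/def2-SVP in the gas phase.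

Five further levels stand beside this pair of numbers. Three keep the basis set and change the functional, and two keep the functional and change the basis set. The functionals come first, starting with the geometry's own level stripped of its dispersion term.

Its single point gives an 8.4 kcal/mol barrier above the reactant at its lowest located minimum, in electronic energy at B3LYP/def2-SVP//B3LYP-D3(BJ)/def2-SVP in the gas phase. For the whole step it gives a reaction energy that comes to -30.6 kcal/mol between the reactant and the product, each at its lowest located minimum, in electronic energy at B3LYP/def2-SVP//B3LYP-D3(BJ)/def2-SVP in the gas phase. Going from B3LYP-D3(BJ)/def2-SVP to B3LYP/def2-SVP//B3LYP-D3(BJ)/def2-SVP, in electronic energy in the gas phase, raises the barrier, counted from the reactant at its lowest located minimum, by 1.4 kcal/mol.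

The second functional in the series gives a 7.4 kcal/mol barrier above the reactant at its lowest located minimum, in electronic energy at PBE0-D3(BJ)/def2-SVP//B3LYP-D3(BJ)/def2-SVP in the gas phase, together with a reaction energy that comes to -36.0 kcal/mol between the reactant and the product, each at its lowest located minimum, in electronic energy at PBE0-D3(BJ)/def2-SVP//B3LYP-D3(BJ)/def2-SVP in the gas phase. Going from B3LYP-D3(BJ)/def2-SVP to PBE0-D3(BJ)/def2-SVP//B3LYP-D3(BJ)/def2-SVP, in electronic energy in the gas phase, moves the barrier, counted from the reactant at its lowest located minimum, by 0.4 kcal/mol: the two values count as about the same.

The third brings a 7.4 kcal/mol barrier above the reactant at its lowest located minimum, in electronic energy at ωB97X-D/def2-SVP//B3LYP-D3(BJ)/def2-SVP in the gas phase, and for the two ends of the step a reaction energy that comes to -37.9 kcal/mol between the reactant and the product, each at its lowest located minimum, in electronic energy at ωB97X-D/def2-SVP//B3LYP-D3(BJ)/def2-SVP in the gas phase. Going from B3LYP-D3(BJ)/def2-SVP to ωB97X-D/def2-SVP//B3LYP-D3(BJ)/def2-SVP, in electronic energy in the gas phase, moves the barrier, counted from the reactant at its lowest located minimum, by 0.4 kcal/mol: the two values count as about the same.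

Now the basis set changes, while the functional stays that of the geometry's own level, dispersion term included.

One basis set gives a 5.3 kcal/mol barrier above the reactant at its lowest located minimum, in electronic energy at B3LYP-D3(BJ)/6-31G(d)//B3LYP-D3(BJ)/def2-SVP in the gas phase. The same single point yields a reaction energy that comes to -34.8 kcal/mol between the reactant and the product, each at its lowest located minimum, in electronic energy at B3LYP-D3(BJ)/6-31G(d)//B3LYP-D3(BJ)/def2-SVP in the gas phase. Going from B3LYP-D3(BJ)/def2-SVP to B3LYP-D3(BJ)/6-31G(d)//B3LYP-D3(BJ)/def2-SVP, in electronic energy in the gas phase, lowers the barrier, counted from the reactant at its lowest located minimum, by 1.7 kcal/mol.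

The other basis set gives a 7.1 kcal/mol barrier above the reactant at its lowest located minimum, in electronic energy at B3LYP-D3(BJ)/def2-TZVP//B3LYP-D3(BJ)/def2-SVP in the gas phase. Its single point yields a reaction energy that comes to -30.6 kcal/mol between the reactant and the product, each at its lowest located minimum, in electronic energy at B3LYP-D3(BJ)/def2-TZVP//B3LYP-D3(BJ)/def2-SVP in the gas phase. Going from B3LYP-D3(BJ)/def2-SVP to B3LYP-D3(BJ)/def2-TZVP//B3LYP-D3(BJ)/def2-SVP, in electronic energy in the gas phase, moves the barrier, counted from the reactant at its lowest located minimum, by 0.1 kcal/mol: the two values count as about the same. Outside that comparison, for steps of this kind the more reliable ωB97M-V/def2-TZVP puts the reaction energy about 10 kcal/mol lower than B3LYP-D3(BJ)/def2-TZVP does, which would make it about -41 kcal/mol for this step.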